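Which barrier belongs to each of the four ways these two molecules can join, and how do their transition states differ?

Start with the drawings. The diene is `C1CC1[C:8]([CH:1]=[CH2:2])=[CH2:3]`: C8 carries the cyclopropyl group, C3 is the methylene end next to it, and C2 is the methylene end attached to C1. The dienophile is `CO/[CH:9]=[CH:4]/C#N`: C9 carries the methoxy group and C4 carries the cyano group. Each end of the diene can meet each end of the dienophile, so the paths fork. On the para paths C2-C4 and C3-C9 form, and the product is `CO[C@@H:9]1[CH2:3][C:8](C2CC2)=[CH:1][CH2:2][C@H:4]1C#N`. On the meta paths C2-C9 and C3-C4 form; as drawn, the exo meta path ends at `CO[C@@H:9]1[CH2:2][CH:1]=[C:8](C2CC2)[CH2:3][C@H:4]1C#N` and the endo meta path at `CO[C@H:9]1[CH2:2][CH:1]=[C:8](C2CC2)[CH2:3][C@@H:4]1C#N`, but these are mirror images, and each meta path gives both. Each of these pairs splits into an endo path and an exo path, which make the same bonds. In every path the reacting atoms form a ring of six atoms at the transition state. In every path C1-C8 also rises to a double bond, and C2-C1, C8-C3 and C4-C9 each drop to a single bond.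

From these structures the forecaster reasoned that the cyclopropyl group would act as a mild donor and concentrate the diene's terminal density on C3. It reasoned that the dienophile's electron-poor orbital would have its largest lobe on C9. The forecaster argued that matching these lobes would join C3 to C9 in the para pairing. The meta pairing was thought to mismatch the lobes, and both meta paths should lie above both para paths. The forecaster expected a small extra stabilisation from the cyano group on the endo paths, and it expected the endo arrangement to lead within each pair. In the forecaster's view the split between para and meta would be the larger effect. The forecaster expected that the endo para path would be lowest, followed by the exo para path and then the endo meta path, and that the exo meta path would be highest.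

Unless the sentence names something else, read every energy as electronic energy at ωB97M-V/def2-TZVP on geometries from B3LYP-D3(BJ)/def2-SVP in the gas phase and every barrier as measured from the separated molecules. The blind forecast that the barriers would rise in the order the endo para path, the exo para path, the endo meta path and the exo meta path stays open: the calculation does not settle it: in rising order of the barrier in electronic energy above the separated molecules at ωB97M-V/def2-TZVP//B3LYP-D3(BJ)/def2-SVP in the gas phase: the exo para path, 24.3 kcal/mol, and the endo meta path, 24.7 kcal/mol, and the endo para path, 25.3 kcal/mol, and the exo meta path, 25.3 kcal/mol, about the same.

Set the exo para path beside the endo meta path: the barrier in electronic energy above the separated molecules at ωB97M-V/def2-TZVP//B3LYP-D3(BJ)/def2-SVP in the gas phase of the exo para path and that of the endo meta path lie 0.4 kcal/mol apart, which counts as about the same. The exo para path and the endo meta path lie too close to name a winner. Within the para pair, the barrier in electronic energy above the separated molecules at ωB97M-V/def2-TZVP//B3LYP-D3(BJ)/def2-SVP in the gas phase of the exo para path lies 1.1 kcal/mol below that of the endo para path. At this level, the guess that the endo arrangement would lead does not hold for the para pair. Across the series the calculation has a range of 1.1 kcal/mol between the lowest and the highest value of the barrier in electronic energy above the separated molecules at ωB97M-V/def2-TZVP//B3LYP-D3(BJ)/def2-SVP in the gas phase in the series.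

Now to the transition states: how far have the new bonds come at each one? By bond order is meant the Wiberg bond order in the IAO basis, at B3LYP-D3(BJ)/def2-SVP. The transition state is early in all four paths.

Take the para bonds. C2-C4 stands at 31% of its change in bond order at the transition state of the exo para path, and C3-C9 stands at 47% of its change in bond order. At the transition state of the exo para path, C2-C4 is less advanced than C3-C9. The endo partner carries the same two labels: C2-C4 stands at 34% of its change in bond order at the transition state of the endo para path, and C3-C9 stands at 45% of its change in bond order. Next come the meta bonds. C2-C9 stands at 36% of its change in bond order at the transition state of the endo meta path, and C3-C4 stands at 37% of its change in bond order. C3-C4 and C2-C9 are about equally far along at the transition state of the endo meta path. On the exo partner, C2-C9 stands at 42% of its change in bond order at the transition state of the exo meta path, and C3-C4 stands at 36% of its change in bond order.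

One number per path puts the two forming bonds side by side: in rising order of the synchronicity at the transition state: the exo para path, 0.80, and the endo para path, 0.85, about the same; the exo meta path, 0.91; the endo meta path, 0.98.

And the products? In rising order of the reaction energy in electronic energy between the separate, relaxed molecules of the two sides at ωB97M-V/def2-TZVP//B3LYP-D3(BJ)/def2-SVP in the gas phase: the endo meta path, -42.3 kcal/mol, and the exo meta path, -42.3 kcal/mol, and the endo para path, -41.9 kcal/mol, and the exo para path, -41.9 kcal/mol, about the same.

The geometries also carry barriers of their own. The exo para path has a barrier of 17.5 kcal/mol in electronic energy above the separated molecules at B3LYP-D3(BJ)/def2-SVP in the gas phase on the exo para path. The endo meta path shows a barrier of 18.2 kcal/mol in electronic energy above the separated molecules at B3LYP-D3(BJ)/def2-SVP in the gas phase on the endo meta path. The endo para path has a barrier of 18.5 kcal/mol in electronic energy above the separated molecules at B3LYP-D3(BJ)/def2-SVP in the gas phase on the endo para path. The exo meta path shows a barrier of 19.1 kcal/mol in electronic energy above the separated molecules at B3LYP-D3(BJ)/def2-SVP in the gas phase on the exo meta path.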